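`C(Oc1[c:7]cc(NC(Nc2nc3c(cc(F)cc3)s2)=O)cc1Cl)[CH:1]=[CH2:2]`

How high a barrier stands between the radical carbon C7 and the allyl group on the oxygen attached to the neighbouring ring carbon? The step as drawn is `C(Oc1[c:7]cc(NC(Nc2nc3c(cc(F)cc3)s2)=O)cc1Cl)[CH:1]=[CH2:2]>>c1c(F)cc2sc(NC(=O)Nc3cc(c4[c:7](c3)[C@H:1](CO4)[CH2:2])Cl)nc2c1`. In the reactant, C7 is the radical centre of the aromatic ring. The adjacent ring carbon carries the oxygen of the allyl ether, and the next ring carbon beyond it carries chlorine. The same ring also bears a urea linkage to a fluorine-bearing benzothiazole. In kind, the step is a five-membered ring closure by an aryl radical onto an allyl group. Which bonds change? C1-C7 forms, and the drawing shows nothing breaking. C1 is the inner alkene carbon of the allyl group, bonded to the methylene that carries oxygen, and C2 is its terminal carbon. C2-C1 becomes a single bond, and C2 bears the radical in the product. Two questions of geometry are open. How close are C7 and C1 at the transition state, and how much has the allyl double bond changed there? The allyl group of the reactant has C2-C1 of length 1.32 Å in the path's first minimum. The calculation places C1-C7 measuring 2.32 Å at the transition state, alongside C2-C1 measuring 1.34 Å in the transition state. The new ring shows C1-C7 at 1.52 Å at the product end of the path, alongside C2-C1 measuring 1.48 Å at the path's product end. How high, then, is the barrier, and where does the step finish? The source of both geometries and energies is the neural network potential OrbMol v2. For the energies, gas-phase electronic energy is meant, counted from the starting minimum. The ring closure has a barrier of 2.3 kcal/mol. For the overall change, the calculation returns a -34.1 kcal/mol reaction energy, between the path's two minima. The barrier comes from one initial conformer. The potential imitates ωB97M-V/def2-TZVPD.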